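`N=[C:8]=[C:1]([C:6](N)=O)[NH2:4]`

The bond to be made is C6-C8 and the bond to be broken is C6-C1, in the reaction `N=[C:8]=[C:1]([C:6](N)=O)[NH2:4]>>[H]/N=[C:8](\[C:6](N)=O)[C-:1]=[NH2+:4]`. A carbon-carbon bond forms, a carbon-carbon bond breaks, a carbon-nitrogen single bond becomes a double bond and a carbon-carbon double bond becomes a single bond: this step and the other members of its class, steps that start from one molecule, taken from a public data set and computed anew, share this pattern of bonds. For the class it counts which bonds change and which of them share an atom, nothing else in the molecule; no member has more than 10 non-hydrogen atoms. The reactant is an open chain of seven non-hydrogen atoms that carries no formal charge. Its core is a cumulated unit: a nitrogen bearing one hydrogen is doubly bonded to C8, and C8 is doubly bonded to C1. C8 has no further substituent. C1 bears the amino group of N4 and the carbonyl carbon C6. C6 belongs to a primary amide group, with its oxygen and its own amino nitrogen, and it is this group that is attached to C1 in the reactant and to C8 in the product. C1-C8 drops to a single bond, and C1-N4 rises to a double bond. At the saddle point three of the four labelled atoms, C1, C6 and C8, form a ring, and N4 lies outside it. The product is an isomer of the reactant in which C8 carries the imine nitrogen, the amide group through the new C6-C8 bond, and C1. C1 has two neighbours, C8 and N4, and bears a formal negative charge; N4, with its two hydrogens, bears a formal positive charge. B3LYP-D3(BJ)/def2-SVP, gas phase, for energies, geometries and harmonic frequencies alike; in this class one molecule passes through the saddle point, and both barriers count from the minimum at the reactant end of the path. To the electronic barrier is added the change in zero-point energy, the energy that a molecule's vibrations keep even at absolute zero. For this step the calculation gives 52.2 kcal/mol in electronic energy and 50.9 kcal/mol with zero-point energy: its correction is -1.3 kcal/mol. 110 steps of the class are counted: their median correction is -2.0 kcal/mol, and four of five run from -2.6 kcal/mol to -1.6 kcal/mol; this step's correction lies over that range. For a further step of the class: its electronic barrier less 2.0 kcal/mol, margin 0.6 kcal/mol: enough in at least four of five counted steps. What the median correction gives here, 50.2 kcal/mol, misses the computed 50.9 kcal/mol by 0.7 kcal/mol: outside the margin.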